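`Fc1ccc([C+]([CH:7]=[CH2:2])[CH:6]=[CH2:8])cc1>>Fc1ccc(C2=[CH:6][CH2:8][CH2:2][CH+:7]2)cc1`

`Clc1cccc([C+]([CH:7]=[CH2:2])[CH:6]=[CH2:8])c1>>Clc1cccc(C2=[CH:6][CH2:8][CH2:2][CH+:7]2)c1`

As drawn, from left to right, either reaction is a 4 pi electrocyclic ring closure of a pentadienyl cation.

The single change between the two structures lies on the benzene ring: the 4-fluorophenyl member carries a fluorine atom para to the ring's point of attachment, the 3-chlorophenyl member a chlorine atom meta to it. The rest of the two drawings is alike, labels included. Each reactant is a cation whose formally charged central carbon bears three groups: the halogenated benzene ring and two vinyl arms. One arm consists of C7 and its methylene end C2, the other of C6 and its methylene end C8. In both members the two methylene ends join: C2-C8 forms, and no bond breaks. C2-C7 drops to a single bond, and C6-C8 drops to a single bond. As drawn, a double bond then joins C6 to the central carbon, and the formal positive charge stands on C7. The halogen sits further off from the reacting atoms: it stands on the benzene ring, which is attached to the central carbon, and that carbon neighbours C6 and C7 and lies two bonds from C2 and from C8. Each product is a five-membered carbon ring bearing the halogenated benzene ring as a substituent.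

No lower barrier is named where the two lie within 1.0 kcal/mol; every barrier below is computed at B3LYP-D3(BJ)/def2-SVP in the gas phase; both members' barriers are counted from the reactant at its lowest located minimum; both kinds of energy are computed on one set of geometries, optimised at B3LYP-D3(BJ)/def2-SVP, with the harmonic frequencies from there; 298.15 K and 1 atm, ideal gas, are the conditions of the free energies. The 4-fluorophenyl member comes to a barrier of 14.9 kcal/mol in electronic energy, the 3-chlorophenyl member to one of 13.1 kcal/mol; between the two lies a gap of 1.8 kcal/mol, the 3-chlorophenyl member being the lower. In free energy the barrier is 14.8 kcal/mol for the 4-fluorophenyl member and 13.1 kcal/mol for the 3-chlorophenyl member; the gap is 1.7 kcal/mol, and the lower barrier is the 3-chlorophenyl member's. The change from electronic energy to free energy moves the 4-fluorophenyl member's barrier by -0.1 kcal/mol and the 3-chlorophenyl member's by 0.0 kcal/mol; the 3-chlorophenyl member's barrier less the 4-fluorophenyl member's makes a gap of -1.8 kcal/mol before the change and of -1.7 kcal/mol after, a move of 0.1 kcal/mol. Taking the counted pairs of the class together, 72 pairs of 38 reactions, barriers move by 0.1 kcal/mol in the median, gaps by 0.2 kcal/mol, each taken without its sign; in eight of ten pairs the gap moves by 0.8 kcal/mol at most; 61 of the pairs have a gap that is called in electronic energy: in free energy the order is kept in 59 of these, turned round in none and too close to call in 2; this pair is one of those counted. As for a further pair of this class, the gap in free energy is usually found within 0.8 kcal/mol of the gap in electronic energy; a single barrier moves no further here than a gap: 0.1 kcal/mol in the median against 0.2 kcal/mol; how true the harmonic treatment is lies outside these numbers. For this pair the gap's move is 0.1 kcal/mol: within the 0.8 kcal/mol that covers eight cases of ten; and the order stands: the lower barrier is the 3-chlorophenyl member's in electronic energy and in free energy.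

How often such an estimate holds was counted on some computed cases of the class; for further cases it may hold less often.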